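Start with what the drawing of `[H]/N=C(\N)[NH:8][O:1][CH:3](C)C` shows. N8 carries one hydrogen and is joined on one side to the carbon of an amidine unit, which also holds an amino group and an imine nitrogen, and on the other side to O1. O1 in turn is bonded to C3, a carbon that carries one hydrogen and two methyl groups. In the product `[H]/N=C(\N)[N@@H+:8]([O-:1])[CH:3](C)C` the isopropyl carbon sits on N8, which now has a formal positive charge, while O1 keeps only its bond to N8 and has a formal negative charge.

What has to change to get from one drawing to the other? The bond C3-O1 breaks, and the bond C3-N8 forms. N8 and O1 stay joined throughout, so the isopropyl group moves from one atom to its direct neighbour.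

A sceptic wants to know where the structures come from before trusting any energy. The saddle point and the minima on both sides of it were optimised at B3LYP-D3(BJ)/def2-SVP; the other levels are single points on those structures. The convention needs stating too: what follows is electronic energy at B3LYP-D3(BJ)/def2-SVP in the gas phase wherever nothing else is named, with each barrier counted from the minimum at the reactant end of the path.

How high is the barrier for this shift, and what does each level make of it? For the migration of C3, the barrier in electronic energy above the minimum at the reactant end of the path in the gas phase, always with the saddle point and the minima on both sides as optimised at B3LYP-D3(BJ)/def2-SVP, comes to 69.1 kcal/mol at B3LYP-D3(BJ)/def2-SVP, 71.8 kcal/mol at M06-2X/def2-TZVP and 68.4 kcal/mol at ωB97M-V/def2-TZVP.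

What does the step cost between its two ends? At the level of the geometries the computed result is a reaction energy in electronic energy between the minima at the two ends of the path at B3LYP-D3(BJ)/def2-SVP in the gas phase that comes to 13.8 kcal/mol. The next level on the same structures yields a reaction energy in electronic energy between the minima at the two ends of the path at M06-2X/def2-TZVP//B3LYP-D3(BJ)/def2-SVP in the gas phase that comes to 12.9 kcal/mol. The remaining level returns a reaction energy in electronic energy between the minima at the two ends of the path at ωB97M-V/def2-TZVP//B3LYP-D3(BJ)/def2-SVP in the gas phase that comes to 12.3 kcal/mol.

How does each barrier stand against that of the geometries' own level? Taking the levels in the same order, in electronic energy in the gas phase, the change from B3LYP-D3(BJ)/def2-SVP to M06-2X/def2-TZVP//B3LYP-D3(BJ)/def2-SVP raises the barrier, counted from the minimum at the reactant end of the path, by 2.7 kcal/mol. As for the other one, in electronic energy in the gas phase, the change from B3LYP-D3(BJ)/def2-SVP to ωB97M-V/def2-TZVP//B3LYP-D3(BJ)/def2-SVP moves the barrier, counted from the minimum at the reactant end of the path, by 0.7 kcal/mol, which counts as about the same.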